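`[CH:1]#[N+:8][CH2-:3].C[C:7](C)=[CH:9]C(F)(F)F`

C1-C7 and C3-C9 are the two bonds to make in `[CH:1]#[N+:8][CH2-:3].C[C:7](C)=[CH:9]C(F)(F)F>>C[C:7]1(C)[CH:1]=[N:8][CH2:3][C@@H:9]1C(F)(F)F`, and no bond has to break. The step drawn here, read from left to right, is a 1,3-dipolar cycloaddition of a nitrile ylide to an alkene.

What does the nitrile ylide bring? In `[CH:1]#[N+:8][CH2-:3]`, three atoms stand in a row: C1 bears one hydrogen and a triple bond to N8, N8 bears the formal positive charge, and C3 is a methylene end with the formal negative charge.

What does the alkene bring? In `C[C:7](C)=[CH:9]C(F)(F)F`, C7 and C9 are joined by the double bond. C7 bears two methyl groups, and C9 bears one hydrogen and the trifluoromethyl group.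

What is new in the product? In `C[C:7]1(C)[CH:1]=[N:8][CH2:3][C@@H:9]1C(F)(F)F`, C1-C7 and C3-C9 close a five-membered ring that holds N8, and C7-C9 drops to a single bond. The formal charges are gone: C1 bears one hydrogen and a double bond to N8, C3 is a ring methylene between N8 and C9, C7 is a quaternary carbon with two methyl groups, and C9 is a stereocentre with its hydrogen and the trifluoromethyl group.

On geometries from B3LYP-D3(BJ)/def2-SVP throughout: electronic energies in the gas phase, with barriers from the separated molecules. From B3LYP/def2-SVP to B3LYP-D3(BJ)/def2-SVP this step's barrier goes from 10.1 kcal/mol to 2.6 kcal/mol: by -7.5 kcal/mol. The moves of 250 steps computed alike in its class have the median -7.2 kcal/mol; the middle eight tenths reach from -8.7 kcal/mol to -6.1 kcal/mol: this step lies inside that span. The class's median added to the barrier at B3LYP/def2-SVP estimates the barrier at B3LYP-D3(BJ)/def2-SVP for a next step computed alike, 1.5 kcal/mol being the allowance: for eight of ten or more of the counted steps the allowance was enough. By themselves this step's two barriers differ by 7.5 kcal/mol; with the median added the sum reads 2.9 kcal/mol and misses by 0.3 kcal/mol: within the allowance. This step does not belong to the 250 steps counted.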